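`COC(OC)[C@H](C)[c:7]1[n:1][s:9][c:5](=O)[o:6]1>>COC(OC)[C@H](C)[C:7]#[N+:1][S-:9].O=[C:5]=[O:6]`

`C[C@H](CC#N)[c:7]1[n:1][s:9][c:5](=O)[o:6]1>>C[C@H](CC#N)[C:7]#[N+:1][S-:9].O=[C:5]=[O:6]`

One class holds both reactions shown: taken from left to right as drawn, either one is a loss of carbon dioxide from a 1,3,4-oxathiazol-2-one to a nitrile sulfide.

Same in both: the left-hand side is one molecule, a five-membered ring of C7, N1, S9, C5 and O6, with a carbonyl oxygen outside the ring on C5 and a side chain on C7. The right-hand side is two molecules in both the dimethoxymethyl member and the cyanomethyl member. One is the nitrile sulfide, a chain of C7, N1 and S9 with a positive charge drawn on N1 and a negative charge on S9. The other is carbon dioxide, made of C5, O6 and the carbonyl oxygen. Two ring bonds are gone on the right, C7-O6 and S9-C5, so the ring is open. No two atoms that were unbonded on the left are joined on the right. C7-N1 is a triple bond on the right-hand side, and C5-O6 is a double bond there. The one change between members is the group on the carbon attached to C7: dimethoxymethyl in the dimethoxymethyl member, cyanomethyl in the cyanomethyl member. On both sides that group sits one carbon away from C7, so it stands on no atom whose bonds change. On the right it belongs to the nitrile sulfide, and carbon dioxide is the same molecule in both members.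

Right-hand side less left-hand side, taken between the separate, relaxed molecules of the two sides: that is either member's reaction energy; the structures of reactants and products were optimised once, at B3LYP-D3(BJ)/def2-SVP, and their harmonic frequencies come from that level too; neither the level nor the medium changes: each number is a reaction energy at B3LYP-D3(BJ)/def2-SVP in the gas phase; lower means further towards the negative; at 1.0 kcal/mol or less apart, two reaction energies are too close to call; each free energy is that of ideal gases at 1 atm and 298.15 K; both reactions split one molecule into two; the entropy gained with the new free motion enters only the free energy, with a minus sign.

Taken in electronic energy, the reaction energy is 15.2 kcal/mol in the dimethoxymethyl member's case and 17.3 kcal/mol in the cyanomethyl member's; the two differ by 2.1 kcal/mol, with the dimethoxymethyl member the lower.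

For the reaction energy in free energy the calculation returns 1.2 kcal/mol for the dimethoxymethyl member and 3.2 kcal/mol for the cyanomethyl member; the two differ by 2.0 kcal/mol, with the dimethoxymethyl member the lower.

Subtracting the dimethoxymethyl member's reaction energy from the cyanomethyl member's gives the energy of a formal exchange: the cyanomethyl member's reaction forwards, the dimethoxymethyl member's backwards.

The dimethoxymethyl member's reaction energy shifts by -14.0 kcal/mol between electronic energy and free energy; the cyanomethyl member's shifts by -14.1 kcal/mol; the difference between the two changes by 0.1 kcal/mol, from +2.1 kcal/mol to +2.0 kcal/mol.

The count for this class covers 189 pairs built from 157 reactions: a pair's difference changes by a median of 0.2 kcal/mol, against 14.0 kcal/mol for a reaction energy alone, both as sizes; in eight pairs out of ten the change is 0.5 kcal/mol or less; a lower member can be named in electronic energy in 50 pairs: in free energy the same member is lower in 43, the other in none, and the call is too close in 7; this pair was itself counted.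

If a further pair from the class is to be judged, the difference in electronic energy serves as the estimate in free energy, to within 0.5 kcal/mol eight times out of ten; the lower member stays the lower in 43 of 50 pairs that can be ranked; for a single reaction energy the median shift is 14.0 kcal/mol, two times the difference's 0.2 kcal/mol or more; agreement between the two settings is counted; the accuracy of the harmonic treatment is a separate matter.

Held against that rule, this pair's difference changes by 0.1 kcal/mol, within the rule's 0.5 kcal/mol; in electronic energy as in free energy, the lower reaction energy belongs to the dimethoxymethyl member.

How often such an estimate holds was counted on some computed cases of the class; for further cases it may hold less often.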